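The bonds that have to be made and broken, named by their atom labels, can be read from the labelled reaction `[CH3:8][OH:9].FC(F)[C:2](c1ccccn1)=[O:7]>>[CH2:8]=[O:9].FC(F)[C@@H:2](c1ccccn1)[OH:7]`. The step drawn here, read from left to right, is an uncatalysed transfer of two hydrogens from an alcohol to a carbonyl group.

The alcohol is methanol, `[CH3:8][OH:9]`. Its carbon, C8, bears three hydrogens, one of them H8, and a single bond to the oxygen O9, and O9 bears H9. The carbonyl partner is the ketone `[O:7]=[C:2](c1ccccn1)C(F)F`. Its carbonyl carbon, C2, is double-bonded to O7 and carries two further groups. One is a difluoromethyl group, whose carbon bears two fluorines and one hydrogen. The other is a pyridine ring, a six-membered aromatic ring with one nitrogen among its atoms, attached through the ring carbon next to that nitrogen. The ring nitrogen thus stands two bonds away from C2. Both reactants are neutral molecules with no formal charges.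

Two bonds form and two break. The bond H8-C8 breaks and the bond H8-C2 forms, which carries H8 from one carbon to the other. The bond O9-H9 breaks and the bond H9-O7 forms, which carries H9 from one oxygen to the other. Two further bonds change their order without being made or lost: C8-O9 rises to a double bond, and C2-O7 drops to a single bond. The fluorines, the ring and the hydrogen of the difluoromethyl group appear in none of these changes.

The products are formaldehyde, `[CH2:8]=[O:9]`, in which C8 now bears two hydrogens and O9 bears none, and the alcohol `[OH:7][C@H:2](c1ccccn1)C(F)F`, in which O7 now bears the former H9. Its C2 now carries four different substituents and is a stereocentre, drawn with one definite configuration.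

In this class two molecules meet at the saddle point; level, geometries and harmonic frequencies: B3LYP-D3(BJ)/def2-SVP; ideal gases, 298.15 K, 1 atm each; barriers count from the separated molecules. The Gibbs free energy of activation is the electronic barrier plus the changes in zero-point energy and thermal enthalpy, plus the entropy term, which is minus the temperature times the change in entropy. The barrier goes from 21.1 kcal/mol in electronic energy to 29.6 kcal/mol in free energy: by +8.5 kcal/mol. The entropy term alone comes to +12.4 kcal/mol: at the saddle point two molecules move as one unit, and free motion has turned into vibration. 91 reactions of the class are counted: their median correction is +9.7 kcal/mol, and four of five run from +8.9 kcal/mol to +10.4 kcal/mol; here it lies under that range. A margin of 0.8 kcal/mol around the electronic barrier plus 9.7 kcal/mol took in at least four in five of these reactions: keep it for a further reaction. 21.1 kcal/mol plus 9.7 kcal/mol makes 30.8 kcal/mol; computed: 29.6 kcal/mol; the gap, 1.2 kcal/mol, lies outside the margin. B3LYP-D3(BJ)/def2-SVP puts this step's electronic barrier too low: on the same geometries ωB97M-V/def2-TZVP gives 30.2 kcal/mol.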